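At the reactant end of the path stand the two partners of `CCC[C:3]#[N+:8][S-:7].c1coc([C:9]#[CH:6])c1>>CCC[c:3]1[n:8][s:7][c:9](-c2ccco2)[cH:6]1`. The left partner carries a propyl chain on C3; C3 is triply bonded to N8, which bears the positive formal charge, and N8 is bonded to S7, which bears the negative one. The right partner is a terminal alkyne: C6 carries the hydrogen, and C9 is bonded to a furan ring at the carbon next to the ring oxygen. C3 and C6 share no bond here, and S7 and C9 share none. Two bonds form, C3-C6 and S7-C9, and each joins one atom of the left partner to one atom of the right partner. The step drawn here, read from left to right, is a 1,3-dipolar cycloaddition of a nitrile sulfide to an alkyne.

The product holds a new five-membered ring made of one nitrogen, one sulfur and three carbons, with the furan ring still attached. In that ring C6 keeps its hydrogen and lies between C3, with the propyl chain, and C9, with the furan ring. The furan ring takes part in neither new bond, and the propyl chain takes part in neither. C3-N8 and C6-C9, both drawn triple on the left, are ring bonds on the right.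

Barriers are counted from the complex of the two partners; unless something else is named they are given in electronic energy, in the gas phase, at B3LYP-D3(BJ)/def2-SVP. Throughout, by bond order is meant the Wiberg bond order in the IAO basis. The atoms to look at are C3 and C6 on the one side and S7 and C9 on the other. 1% into the stretch of the path in which the bonds change, the electronic energy at B3LYP-D3(BJ)/def2-SVP in the gas phase stands at 13.4 kcal/mol above the complex of the two partners; C3-C6 is 2.63 Å long (bond order 0.06), S7-C9 is 3.02 Å long (0.07). The path runs in one stage.

Where along the stretch of changing bonds does the transition state lie? The transition state comes at 21% of the stretch of the path in which the bonds change. Judged by how far the bond changes have come, the transition state is early. How high is the climb to it? The calculation gives a 15.7 kcal/mol barrier in electronic energy above the complex of the two partners at B3LYP-D3(BJ)/def2-SVP in the gas phase. A second level of theory gives an 18.6 kcal/mol barrier in electronic energy above the complex of the two partners at ωB97M-V/def2-TZVP//B3LYP-D3(BJ)/def2-SVP in the gas phase.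

The atoms to inspect next are again C3, C6, S7 and C9. 49% into the stretch of the path in which the bonds change, the electronic energy at B3LYP-D3(BJ)/def2-SVP in the gas phase stands at 0.3 kcal/mol above the complex of the two partners; C3-C6 is 1.86 Å long (bond order 0.73), S7-C9 is 2.56 Å long (0.56). At 49% of that stretch the path is not yet at its end: the energy there lies 72.3 kcal/mol above the minimum at the product end of the path. The whole step comes out with a -72.0 kcal/mol reaction energy in electronic energy between the minima at the two ends of the path at B3LYP-D3(BJ)/def2-SVP in the gas phase.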